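The question is which bonds are made and which change in the addition `[cH:1]1[cH:8][n:10][n:6][cH:5][n:11]1.CC(C)[C:2](C)=[CH2:9]>>CC(C)[C@:2]1(C)[C@H:8]2[CH:1]=[N:11][C@H:5]([N:6]=[N:10]2)[CH2:9]1`, and how high the barrier of this step is.

C8-C2 forms and C5-C9 forms, and these are the two bonds that have to be made; none has to be broken outright, and the other seven that change stay between the same atoms with a new order. The six-membered ring of the triazine runs C1, C8, N10, N6, C5, N11 and back to C1, and each of C1, C8 and C5 carries one hydrogen. All six ring bonds are drawn alike in the reactant, between single and double. C8 and C5 stand opposite each other across that ring, with N10 and N6 on one side and C1 and N11 on the other. The alkene has its double bond between C2 and C9: C9 is a methylene end, and C2 carries a methyl group and an isopropyl group.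

The product tells which end goes where. C2 joins C8, the ring carbon between C1 and N10, and C9 joins C5, the ring carbon between N6 and N11. The two alkene carbons thus span the ring, and the product is a bridged bicycle with C8 and C5 as bridgeheads and three two-atom bridges: C1 and N11, N10 and N6, C2 and C9. Any two of these bridges make a six-membered ring with the bridgeheads. As drawn, one bridge holds a carbon-nitrogen double bond, one a nitrogen-nitrogen double bond, and the third a carbon-carbon single bond. C2 now has four carbon neighbours: the methyl carbon, the isopropyl carbon, C8 and C9. C8 and C5 each keep their hydrogen, and no hydrogen moves in this step.

Energies are electronic, at B3LYP-D3(BJ)/def2-SVP; the barrier is counted from the complex of the two partners; each number in a solvent rests on single points at the gas-phase geometries and is set against the gas phase; 0.5 kcal/mol or less counts as about the same. The calculation gives a barrier of 24.3 kcal/mol in the gas phase. In acetonitrile the conductor-like model lowers the barrier by 0.6 kcal/mol and SMD raises it by 0.1 kcal/mol: the second counts as about the same as in the gas phase. In toluene the conductor-like model lowers the barrier by 0.3 kcal/mol and SMD raises it by 0.7 kcal/mol: the first counts as about the same as in the gas phase. Between the two solvents in the conductor-like model the barrier differs by 0.3 kcal/mol, which counts as about the same. Charges are IAO charges. The labelled atoms are, as drawn, the six ring atoms C1, C8, N10, N6, C5 and N11 of the triazine and the two alkene carbons C2 and C9, and at them C8-C2 and C5-C9 form, C2-C9, C8-N10, N6-C5, C1-C8 and C5-N11 each drop to a single bond, and N10-N6 and C1-N11 each rise to a double bond. At the transition state the labelled atoms bear about as much charge, signs aside, as at the reactant end of the path. Of every 100 steps computed alike whose labelled atoms bear about as much charge, signs aside, at the transition state, acetonitrile in the conductor-like model lowers the barrier in 51, leaves it about the same in 33 and raises it in 16: this step is one of the 51 with the lower barrier; in SMD acetonitrile leaves this step's barrier about the same.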